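`c1coc([C:5]2(c3ncco3)[N:6]=[N:8][CH2:1][S:2]2)n1`

Which groups sit on the reacting atoms? Two oxazole rings stand on C5, each joined to it through the ring carbon between its oxygen and its nitrogen, and C5 carries no hydrogen. C1 is a methylene carbon with two hydrogens, and its other neighbours are N8 and S2. The reaction as drawn is `c1coc([C:5]2(c3ncco3)[N:6]=[N:8][CH2:1][S:2]2)n1>>c1coc([C-:5](c2ncco2)[S+:2]=[CH2:1])n1.[N:6]#[N:8]`.

As drawn, from left to right, this step is a loss of dinitrogen from a 2,5-dihydro-1,3,4-thiadiazole to a reactive thiocarbonyl ylide, which goes on to a thiirane in the Barton-Kellogg olefination.

What is the reactant? The molecule `c1coc([C:5]2(c3ncco3)[N:6]=[N:8][CH2:1][S:2]2)n1` holds a five-membered ring of C5, N6, N8, C1 and S2. The nitrogens N6 and N8 stand next to each other and share a double bond; N6 is bonded to C5, and N8 to C1. S2 is the ring atom between C1 and C5.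

Which bonds change? C1-N8 breaks. N6-C5 breaks. Two bonds break, and no bond forms between atoms that were apart in the reactant. N8-N6, double in the ring, is triple in the product `N#N`, dinitrogen. C1-S2 rises to a double bond.

What is the other product? The species `[CH2:1]=[S+:2][C-:5](c1ncco1)c1ncco1` is an open chain of C1, S2 and C5, with the two oxazole rings on C5. S2 bears a formal positive charge and C5 a formal negative charge, on neighbouring atoms.

Nothing was optimised in a solvent model: the gas-phase geometries are kept, and the energy in such a model is computed on them as they are; barriers are told in electronic energy, at B3LYP-D3(BJ)/def2-SVP; as its zero a barrier has the reactant at its lowest located minimum.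

In a conductor-like polarizable continuum model of acetonitrile this step's barrier is 15.0 kcal/mol; in the SMD (solvation model based on density) continuum model of acetonitrile it is 16.1 kcal/mol: a change of +1.1 kcal/mol.

Among the steps counted for the class, 33 in all, the shifts centre on a median of +0.9 kcal/mol, with eight of ten inside +0.4 kcal/mol to +1.2 kcal/mol; this step belongs to those counted and lies within that span.

Should a further step of the class come up, its barrier in the conductor-like model of acetonitrile plus 0.9 kcal/mol stands for the one in the SMD model of acetonitrile, plus or minus 0.5 kcal/mol, the span's greatest distance from the median; the margin takes up the spread of the shift: how near a continuum model comes to a real solvent is another matter; with 0.5 kcal/mol of margin on 0.9 kcal/mol, eight cases of ten share the sign of the shift, while its size runs from +0.4 kcal/mol to +1.2 kcal/mol.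

This step's barrier by the rule is 15.0 kcal/mol plus 0.9 kcal/mol, which is 15.9 kcal/mol; computed in the SMD model of acetonitrile, the barrier is 16.1 kcal/mol, a distance of 0.2 kcal/mol, inside the margin; the barrier in the conductor-like model of acetonitrile, left as it is, lies 1.1 kcal/mol from the value computed in the SMD model of acetonitrile.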